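How high is the barrier here? I turn to the drawing. `[CoH:1]<-1(<-[C-]#[O+])(<-[CH:3](=[CH2:5]1)CCN(c1c(cccc1Br)Br)C1=NCCN1)(<-[C-:6]#[O+])<-[P:2](C)(C)C>>[Co:1](<-[C-]#[O+])([C@@H:3]([CH3:5])CCN(c1c(cccc1Br)Br)C1NCCN=1)(<-[P:2](C)(C)C)<-[C-:6]#[O+]`. I see cobalt holding H1 and, side-on, the alkene C3 and C5. The ligands of Co1 at the start include trimethylphosphine and two carbon monoxide ligands. The chain on C3 ends at a nitrogen that bears a dibromophenyl group and an imidazoline ring. What happens here is a hydride shift from cobalt to the end carbon of a bound alkene. At the start the alkene is already lined up with the bond from Co1 to H1. Behind the coordinates and energies stands OrbMol v2, which is a neural network potential; OrbMol v2 imitates ωB97M-V/def2-TZVPD, and a small network taught at this level on similar steps corrected both geometries and energies. On Co1, P2 starts opposite H1, and at the end it still stands opposite H1.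

The forecaster saw the drawing, the kind of step, the method and a note on the starting form, and no number. The forecaster judged the start a crowded, electron-saturated hydride that needed little reorganisation, with H1 only having to slide onto C5 while C3 stayed on cobalt as a true alkyl carbon. It reasoned that the hydride was weakly held against the strongly donating phosphine at P2. It also reasoned that the carbon monoxide ligands made the alkene more receptive, though the phosphine partly offset them. It judged the dibromophenyl and amidine groups too remote to do much, and it expected a modest barrier. The forecaster reasoned that the electron-poor alkyl product gained a strong carbon bond and a carbon-hydrogen bond but lost the hydride and the alkene donation. It expected a weak agostic contact to recover part of that loss, leaving the step slightly downhill. It pictured an early to central, three-centred saddle point, with H1 still near cobalt and C5-H1 still long.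

Now I turn to the calculation. Barriers are counted from the first minimum, as gas-phase electronic energy. My answer is a climb of 1.8 kcal/mol to the saddle point. The barrier rests on a single starting conformer. For the barrier the forecast stood at 8.0 kcal/mol, 6.2 kcal/mol too high. The end lies 1.3 kcal/mol below the start. On the end minus the start the forecaster named -3.0 kcal/mol, which is 1.7 kcal/mol too low. I also read a barrier that comes to 3.1 kcal/mol for the way back. One barrier of the step, forward or back, lies near the method's error.

Next I follow the hydrogen. C5-H1 forms, and Co1-H1 and Co1-C5 pass into an agostic contact. At the top C5-H1 is 1.64 Å, at the finish 1.22 Å. The forecast of 1.72 Å for C5-H1 in the transition structure came out 0.08 Å too long. Co1-H1 stands at 1.49 Å at the top, against 1.47 Å at the outset and 1.63 Å at the finish. The guess for Co1-H1 in the transition state, 1.51 Å, came out 0.02 Å too long. Co1-C5 runs from 2.18 Å through 2.12 Å at the top to 2.13 Å. At the end H1 and C5 are held by Co1 in an agostic contact, which the drawing omits. Then I check the old alkene. C3-C5 runs from 1.36 Å at the outset to 1.40 Å at the top and to 1.47 Å at the finish. Co1-C3 goes from 2.08 Å at the top to 1.98 Å at the finish. The phosphine gets a look too. At the outset Co1-P2 is 2.20 Å, at the top 2.17 Å, at the finish 2.13 Å.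

I keep these cautions in mind. All three points were computed as singlets. Electronic energies include no zero-point energy, while a hydrogen moves in this step. Forms with the ligands rearranged were not computed. No other reactive group of the molecule was tested. The calculation did not choose which carbon ends on cobalt; the drawing set it.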